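The ring to watch has six atoms, and the drawn reaction of the 3,5-difluorophenyl member holds every one of them: `Br/[CH:9]=[CH:5]/[CH:4]=[CH2:8].Fc1cc(F)cc(C[CH:3]=[O:2])c1>>Fc1cc(F)cc(C[C@H:3]2[C@@H:9](Br)[CH:5]=[CH:4][CH2:8][O:2]2)c1`. Four of the six come from the diene `Br/[CH:9]=[CH:5]/[CH:4]=[CH2:8]`, along the chain C9, C5, C4, C8. The other two come from the aldehyde `Fc1cc(F)cc(C[CH:3]=[O:2])c1`, the carbonyl pair C3 and O2. Two bonds form, C9-C3 and C8-O2, and these close the ring. The bromine stays on C9, and the product `Fc1cc(F)cc(C[C@@H:3]2[O:2][CH2:8][CH:4]=[CH:5][C@@H:9]2Br)c1` has it on the ring carbon beside C3. Around the ring, C5-C4 rises to a double bond, C9-C5 drops to a single bond, C4-C8 drops to a single bond, and C3-O2 drops to a single bond.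

The diene is the same in all eight members. The aldehyde is what changes, and it changes outside the ring. C3 carries a methylene carbon, and that methylene carries the varied group, one carbon removed from C3.

Drawn side by side, the eight fall into four groups. Three put a benzene ring on the methylene: the 3,5-difluorophenyl, the 4-bromophenyl and the pentafluorophenyl members, the third of them drawn as `O=CCc1c(F)c(F)c(F)c(F)c1F`. Their rings carry two, one and five halogen atoms. The 3-pyridyl member, `O=CCc1cccnc1`, also has a six-membered ring, with one nitrogen in it. The two furyl members have a five-membered ring with one oxygen, and they differ in where the methylene is attached: on the ring carbon beside the oxygen in `O=CCc1ccco1`, and on the ring carbon one atom on from there in `O=CCc1ccoc1`. The last two members have no ring in the group at all. The dimethylcarbamoyl member, `CN(C)C(=O)CC=O`, puts a carbonyl carbon with its nitrogen on the methylene, and the fluoro member, `O=CCF`, puts a single fluorine there.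

A synthetic chemist wants to know two things from this set. How high is the climb to the ring closure for each aldehyde, given that the change sits one carbon away from C3? And what else shifts from member to member: the energy of the whole closure, the progress of the new bonds, their lengths?

Unless the sentence names something else, read every energy as electronic energy at ωB97M-V/def2-TZVP on geometries from B3LYP-D3(BJ)/def2-SVP in the gas phase and every barrier as measured from the separated molecules. The members are compared by their endo transition states, and the exo ones are left out.

Start with two of the benzene-ring members: the barrier in electronic energy above the separated molecules at ωB97M-V/def2-TZVP//B3LYP-D3(BJ)/def2-SVP in the gas phase for the 3,5-difluorophenyl member, 22.5 kcal/mol, and that for the 4-bromophenyl member, 22.6 kcal/mol, are about the same. Put the two furyl members next to each other, and the barrier in electronic energy above the separated molecules at ωB97M-V/def2-TZVP//B3LYP-D3(BJ)/def2-SVP in the gas phase for the 3-furyl member, 24.1 kcal/mol, and that for the 2-furyl member, 23.1 kcal/mol, are about the same. The nitrogen ring and the ring with five fluorines make the next pair: the barrier in electronic energy above the separated molecules at ωB97M-V/def2-TZVP//B3LYP-D3(BJ)/def2-SVP in the gas phase for the 3-pyridyl member, 22.7 kcal/mol, and that for the pentafluorophenyl member, 23.6 kcal/mol, are about the same. The dimethylcarbamoyl and fluoro groups stand side by side as well: the barrier in electronic energy above the separated molecules at ωB97M-V/def2-TZVP//B3LYP-D3(BJ)/def2-SVP in the gas phase for the dimethylcarbamoyl member, 25.1 kcal/mol, and that for the fluoro member, 24.5 kcal/mol, are about the same. Across the eight, the calculation gives a range of 2.6 kcal/mol between the lowest and the highest value of the barrier in electronic energy above the separated molecules at ωB97M-V/def2-TZVP//B3LYP-D3(BJ)/def2-SVP in the gas phase in the series. Beside it stands a range of 3.7 kcal/mol between the lowest and the highest value of the barrier in electronic energy above the separated molecules at B3LYP-D3(BJ)/def2-SVP in the gas phase in the series.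

Now the energy of the whole closure, from the two separate molecules to the ring. What does one member from each group of drawn structures give? The benzene rings are represented by a reaction energy for the 3,5-difluorophenyl member of -31.0 kcal/mol in electronic energy between the separate, relaxed molecules of the two sides at ωB97M-V/def2-TZVP//B3LYP-D3(BJ)/def2-SVP in the gas phase. The nitrogen ring brings a reaction energy for the 3-pyridyl member of -30.5 kcal/mol in electronic energy between the separate, relaxed molecules of the two sides at ωB97M-V/def2-TZVP//B3LYP-D3(BJ)/def2-SVP in the gas phase. From the five-membered rings, take a reaction energy for the 2-furyl member of -31.4 kcal/mol in electronic energy between the separate, relaxed molecules of the two sides at ωB97M-V/def2-TZVP//B3LYP-D3(BJ)/def2-SVP in the gas phase. The groups with an open chain are represented by a reaction energy for the dimethylcarbamoyl member of -31.7 kcal/mol in electronic energy between the separate, relaxed molecules of the two sides at ωB97M-V/def2-TZVP//B3LYP-D3(BJ)/def2-SVP in the gas phase.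

Next, the two new bonds themselves. The bond orders are of Wiberg's kind, in the IAO basis, at B3LYP-D3(BJ)/def2-SVP. Where on the way from the starting molecules to the ring does the saddle point stand? In the calculation, the transition state is central in all eight members. How far has each new bond come there? Take the ring with five fluorines: C9-C3 stands at 46% of its change in bond order at the transition state of the pentafluorophenyl member, and C8-O2 stands at 41% of its change in bond order. The single fluorine on the methylene gives a second case: C9-C3 stands at 45% of its change in bond order at the transition state of the fluoro member, and C8-O2 stands at 40% of its change in bond order. The 2-furyl aldehyde gives a third: C9-C3 stands at 47% of its change in bond order at the transition state of the 2-furyl member, and C8-O2 stands at 38% of its change in bond order.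

And the distances between the atoms that are joining? The optimised structure for the aldehyde at the head of this text has 2.08 Å for C9-C3 and 2.00 Å for C8-O2 at the transition state of the 3,5-difluorophenyl member. The ring with five fluorines comes with 2.08 Å for C9-C3 and 1.97 Å for C8-O2 at the transition state of the pentafluorophenyl member. For the furyl pair, the computed structures have 2.09 Å for C9-C3 and 1.98 Å for C8-O2 at the transition state of the 3-furyl member, and then 2.05 Å for C9-C3 and 2.01 Å for C8-O2 at the transition state of the 2-furyl member. The open-chain groups come with 2.06 Å for C9-C3 and 1.99 Å for C8-O2 at the transition state of the fluoro member, and then 2.07 Å for C9-C3 and 1.99 Å for C8-O2 at the transition state of the dimethylcarbamoyl member.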